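What can be read off the drawings before any number is asked for? In the methyl member the diene `C=CC(=C)C` meets the nitroalkene `C=C(C)[N+](=O)[O-]`, and the labelled reaction is `C[C:1]([CH:8]=[CH2:2])=[CH2:5].C[C:4]([N+](=O)[O-])=[CH2:9]>>C[C:1]1=[CH:8][CH2:2][CH2:9][C@@:4](C)([N+](=O)[O-])[CH2:5]1`. C2 and C5 are the two methylene ends of the diene. C1 and C8 are its inner carbons. C1 bears the group that varies, and C5 is its direct neighbour. On the other molecule C9 is a plain methylene end, while C4 bears both a methyl group and the nitro group.

Which bonds have to change? C2-C9 forms and C5-C4 forms. C8-C1 rises to a double bond. C2-C8 drops to a single bond, C1-C5 drops to a single bond, and C9-C4 drops to a single bond. The reacting atoms form a ring of six atoms at the transition state, and the product as drawn is a cyclohexene.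

What differs from member to member? Only the group on C1: methyl, bromo in `[CH2:2]=[CH:8][C:1](=[CH2:5])Br`, chloro in `[CH2:2]=[CH:8][C:1](=[CH2:5])Cl`, cyano in `[CH2:2]=[CH:8][C:1](=[CH2:5])C#N`, trifluoromethyl in `[CH2:2]=[CH:8][C:1](=[CH2:5])C(F)(F)F`, fluoro in `[CH2:2]=[CH:8][C:1](=[CH2:5])F`. As drawn, three members attach a halogen atom directly to C1 and three attach a carbon atom. The nitroalkene is the same throughout. The varied group sits one atom away from C5 and two atoms away from C2.

What would one make of this without a calculation? The forecaster reasoned that the nitro group makes the alkene electron-poor, so that the barrier should depend chiefly on how electron-rich the diene is. It reasoned that room around C5-C4 would count second. The methyl group was expected to donate into the diene and to give the lowest barrier. The halogens were expected to come next, withdrawing through the single bond while giving some lone-pair density back. The forecaster thought that bromine would steady a developing charge best, that chlorine would do so slightly less well, and that fluorine would stand highest of the three. The cyano group was expected to pull the diene's occupied orbital down while taking up little room next to C5. The forecaster judged that the trifluoromethyl group would combine withdrawal with size beside C5 and would give the highest barrier of all.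

Before an energy can be quoted, one has to know what it is counted from and how it was obtained: barriers are counted from the separated molecules; unless something else is named they are given in electronic energy, in the gas phase, at ωB97M-V/def2-TZVP//B3LYP-D3(BJ)/def2-SVP. Each member's transition state is the endo one; the exo paths are not compared here. On the ranking of the six, the blind forecast that the barriers would rise in the order the methyl member, the bromo member, the chloro member, the fluoro member, the cyano member and the trifluoromethyl member does not hold: in rising order of the barrier in electronic energy above the separated molecules at ωB97M-V/def2-TZVP//B3LYP-D3(BJ)/def2-SVP in the gas phase: the trifluoromethyl member, 16.8 kcal/mol, and the methyl member, 17.3 kcal/mol, about the same; the bromo member, 18.5 kcal/mol, and the chloro member, 18.6 kcal/mol, and the cyano member, 18.6 kcal/mol, and the fluoro member, 19.4 kcal/mol, about the same. How wide is the whole spread? The calculation gives a range of 2.6 kcal/mol between the lowest and the highest value of the barrier in electronic energy above the separated molecules at ωB97M-V/def2-TZVP//B3LYP-D3(BJ)/def2-SVP in the gas phase in the series.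

Which other quantity changes from member to member? Now the reaction energies. For the ring closure the computed values stand, in rising order of the reaction energy in electronic energy between the separate, relaxed molecules of the two sides at ωB97M-V/def2-TZVP//B3LYP-D3(BJ)/def2-SVP in the gas phase: the trifluoromethyl member, -52.6 kcal/mol; the cyano member, -50.8 kcal/mol, and the bromo member, -50.6 kcal/mol, and the chloro member, -50.5 kcal/mol, and the methyl member, -50.5 kcal/mol, about the same; the fluoro member, -49.4 kcal/mol. Does the reaction energy go along with the barrier here?

Among the six members, in every pair that differs in both, the lower barrier in electronic energy above the separated molecules at ωB97M-V/def2-TZVP//B3LYP-D3(BJ)/def2-SVP in the gas phase goes with the lower reaction energy between the separate, relaxed molecules of the two sides; in three further pairs the barrier differs though the reaction energy does not.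

Next comes the transition state itself, and a word on terms is needed: by bond order is meant the Wiberg bond order in the IAO basis, by charge the IAO charge, at B3LYP-D3(BJ)/def2-SVP. Where on the path does the saddle point lie? By the computed bond orders, the transition state is early in all six members. How far have the new bonds come? In numbers, the two forming bonds have made 33% of their change in bond order on average at the transition state of the methyl member, and the two forming bonds have made 32% of their change in bond order on average at the transition state of the trifluoromethyl member.

Do the two new bonds share that progress evenly? For three members the calculation settles which bond has come further. At the transition state of the methyl member, C5-C4 is less advanced than C2-C9. C2-C9 is further along than C5-C4 at the transition state of the bromo member, and at the transition state of the fluoro member, C5-C4 is less advanced than C2-C9. How evenly all six bonds change is a single figure for each member. The optimised saddle points have a synchronicity of 0.66 at the transition state of the methyl member, a synchronicity of 0.71 at the transition state of the fluoro member and a synchronicity of 0.74 at the transition state of the bromo member. The remaining three show a synchronicity of 0.74 at the transition state of the chloro member, a synchronicity of 0.76 at the transition state of the trifluoromethyl member and a synchronicity of 0.80 at the transition state of the cyano member.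

What of the distance at the end of the diene that lies away from the varied group? The geometries have C2-C9 at 2.08 Å at the transition state of the methyl member, C2-C9 at 2.10 Å at the transition state of the fluoro member and C2-C9 at 2.12 Å at the transition state of the bromo member. Alongside these stand C2-C9 at 2.12 Å at the transition state of the chloro member, C2-C9 at 2.15 Å at the transition state of the trifluoromethyl member and C2-C9 at 2.16 Å at the transition state of the cyano member.

And the charge on the atom next to the varied group? Among the members with a carbon atom on C1 the analysis finds -0.26 e on C5 at the transition state of the methyl member, -0.25 e on C5 at the transition state of the trifluoromethyl member and -0.24 e on C5 at the transition state of the cyano member. Among the halogen members it finds -0.27 e on C5 at the transition state of the bromo member, -0.28 e on C5 at the transition state of the chloro member and -0.31 e on C5 at the transition state of the fluoro member.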